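Start with what is drawn around the reacting atoms: `COC(=O)C[C:4]#[N+:6][S-:1].c1coc([CH:8]=[CH2:5])c1>>COC(=O)C[C:4]1=[N:6][S:1][CH2:5][C@H:8]1c1ccco1`. As drawn, from left to right, this step is a 1,3-dipolar cycloaddition of a nitrile sulfide to an alkene. On the left, `COC(=O)C[C:4]#[N+:6][S-:1]` has its reacting atoms in a row, C4, N6 and S1, with a triple bond C4-N6, a formal plus charge on N6 and a formal minus charge on S1. The one substituent on C4 is a methylene group, and that methylene group holds a methyl ester. N6 bears no substituent, and S1 is the open end of the row, bonded to N6 alone. The partner, `[CH2:5]=[CH:8]c1ccco1`, is a furan with a vinyl group on the ring carbon next to the ring oxygen. C8 is the vinyl carbon joined to the furan ring, and it bears one hydrogen. C5 is the terminal vinyl carbon, with two hydrogens. The furan ring stands directly on a reacting atom, and the ester group stands one carbon away from C4. Two bonds form: C4-C8 joins the nitrile carbon to the inner vinyl carbon, and S1-C5 joins the sulfur to the terminal vinyl carbon. C4-N6, triple as drawn, drops to a double bond, and C8-C5 drops to a single bond. The product, `COC(=O)C[C:4]1=[N:6][S:1][CH2:5][C@H:8]1c1ccco1`, is neutral at N6 and S1 and has a new five-membered ring in which nitrogen and sulfur are bonded to each other. C4 keeps its ester-bearing methylene group, C5 is now a ring methylene bonded to sulfur, and C8 is a stereocentre holding the furan ring and one hydrogen. Counted from the complex of the two partners: electronic energies, gas phase, geometries from B3LYP-D3(BJ)/def2-SVP throughout. From the separated molecules this step's barrier at B3LYP/def2-SVP reads 13.5 kcal/mol; they first bind to a complex 0.9 kcal/mol below them, and from that complex the barriers here are counted. The depth of the complex is no sharp number here: in a double-zeta basis close partners borrow each other's basis functions, and that lowers both the complex and the transition state by a few kcal/mol against the separated molecules. -3.7 kcal/mol: by so much this step's barrier moves from B3LYP/def2-SVP, 14.4 kcal/mol, to B3LYP-D3(BJ)/def2-SVP, 10.7 kcal/mol. The 667 steps of its class computed alike show -2.7 kcal/mol in the median for that change, eight of ten between -3.8 kcal/mol and -1.2 kcal/mol: this step lies inside that span. For a next step of this class computed alike: add the class's median to the barrier at B3LYP/def2-SVP and allow for 1.5 kcal/mol: in eight of ten or more of these steps the sum lay that near the barrier at B3LYP-D3(BJ)/def2-SVP. This step's own sum, 11.7 kcal/mol, misses its barrier at B3LYP-D3(BJ)/def2-SVP by 1.0 kcal/mol: within the allowance; without the median added the miss is 3.7 kcal/mol; this step is one of the 667 steps counted.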